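Two bonds have to be made in `CC(C)(C)[C:2]#[N+:4][CH2-:3].CC(=O)[C:1]#[CH:8]>>CC(=O)[C:1]1=[CH:8][CH2:3][N:4]=[C:2]1C(C)(C)C`, C2-C1 and C3-C8, and none has to be broken. As drawn, from left to right, this step is a 1,3-dipolar cycloaddition of a nitrile ylide to an alkyne.

In `CC(C)(C)[C:2]#[N+:4][CH2-:3]` the tert-butyl group stands on C2, N4 carries the formal positive charge, and the methylene end C3 carries the formal negative charge. In `CC(=O)[C:1]#[CH:8]` the acetyl group stands on C1, and C8 is the terminal alkyne carbon, which bears a hydrogen. In `CC(=O)[C:1]1=[CH:8][CH2:3][N:4]=[C:2]1C(C)(C)C` C1 still bears the acetyl group and C2 the tert-butyl group, while C3 is joined to C8. The drawn connection thus pairs the two substituted carbons, C2 and C1, and it pairs the methylene end C3 with the terminal carbon C8. The new ring takes in C2, N4 and C3 from the nitrile ylide and C1 and C8 from the alkyne. C1 and C8 share a triple bond in the alkyne and a double bond in the ring, and C2 and N4 likewise share a triple bond in the drawn nitrile ylide and a double bond in the ring. The drawn product holds a five-membered ring and carries no formal charge.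

What the drawings leave open is the place and height of the transition state, and the order in which the two new bonds form. In what follows, the level here is B3LYP-D3(BJ)/def2-SVP in the gas phase and the kind of energy electronic energy, save where another is named; a barrier is measured from the complex of the two partners. Likewise, charges are IAO charges and bond orders are Wiberg bond orders in the IAO basis.

Following the computed path from the reactant end, the atoms to watch are C2 and C1 on one side and C3 and C8 on the other: at 3% of the stretch of the path in which the bonds change the electronic energy at B3LYP-D3(BJ)/def2-SVP in the gas phase is 2.4 kcal/mol above the complex of the two partners, with C2-C1 at 2.75 Å (bond order 0.05), C3-C8 at 2.75 Å (0.09).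

Where does the transition state lie? The transition state is reached at 22% of the stretch of the path in which the bonds change. The climb to it comes out as a barrier in electronic energy above the complex of the two partners at B3LYP-D3(BJ)/def2-SVP in the gas phase that comes to 4.1 kcal/mol. Beside it stands a barrier in electronic energy above the complex of the two partners at ωB97M-V/def2-TZVP//B3LYP-D3(BJ)/def2-SVP in the gas phase that comes to 5.5 kcal/mol.

How far have the two forming bonds changed at the transition state? At the transition state the two forming bonds stand, on average, at 16% of their change in bond order; under 40% counts as early and over 60% as late, so it is early; the per cent of the stretch measures something else, the place on the way.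

And do C3-C8 and C2-C1 change together or one after the other? Along the path C3-C8 changes before C2-C1. In figures, C3-C8 is half changed at 40% of the stretch of the path in which the bonds change, and C2-C1 is half changed at 64% of that stretch. Along the path the bonds change in one stage.

Attention then returns to C3 with C8 and to C2 with C1 on the computed path, where at 51% of the stretch of the path in which the bonds change the electronic energy at B3LYP-D3(BJ)/def2-SVP in the gas phase is 10.5 kcal/mol below the complex of the two partners, with C2-C1 at 2.39 Å (bond order 0.38), C3-C8 at 1.87 Å (0.72).

The path goes on beyond the point at 51% of that stretch: the energy there is still 77.0 kcal/mol above the minimum at the product end of the path. The calculation gives a -87.5 kcal/mol reaction energy in electronic energy between the minima at the two ends of the path at B3LYP-D3(BJ)/def2-SVP in the gas phase.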